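Note to self on this one: `C[C:8](C)=[O+:3][O-:7].COCC[OH:4]>>COCC[O:4][C:8](C)(C)[O:3][OH:7]`. Start with what sits at the reacting atoms. C8 carries two methyl groups and no hydrogen, and its remaining link is the double bond to O3. O3 bears the formal plus charge and is singly bonded to O7, which bears the formal minus charge and has no other neighbour. That makes O7 the terminal atom of the chain running from C8 through O3, and the whole unit is the carbonyl oxide `CC(C)=[O+][O-]`. The other partner is the alcohol `COCC[OH:4]`. Its O4 bears H4 on one side and a carbon chain on the other: a methylene group sits directly on O4, a second methylene group is bonded to that one, and a methoxy group ends the chain. The ether oxygen of that methoxy group carries no label, and none of its bonds changes as drawn. The product is `COCCOC(C)(C)OO`.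

The step drawn here, read from left to right, is a gas-phase addition of the O-H bond of a single water or alcohol molecule across a carbonyl oxide.

Now the bookkeeping, atom by atom. Two bonds form and one breaks. C8-O4 forms, which puts the alcohol oxygen on the carbon of the carbonyl oxide. O4-H4 breaks and O7-H4 forms, which takes H4 from the alcohol oxygen to the terminal oxygen of the other partner. H4 goes to O7, and O3 gets no hydrogen. C8-O3 drops to a single bond. The link between the two peroxide oxygens stays in the drawing from one side to the other.

Next, a check of each reacting atom in the product. C8 goes from three neighbours to four: its two methyl groups, O3 and O4. O4 still has two neighbours, with C8 now in the place of H4, and its chain is untouched. O3 sits between C8 and O7, and O7 carries the former H4, which gives a hydroperoxide group on C8. Both formal charges are gone from the product as drawn. Two molecules go in and one comes out, with every atom of both partners kept.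

At B3LYP-D3(BJ)/def2-SVP in the gas phase: electronic energies, counted from the complex of the two partners; a bond's progress is the share made of its change in Wiberg bond order between the path's two ends. 9.0 kcal/mol up to the saddle point, -26.0 kcal/mol from end to end of the path. At the saddle point C8-O4 measures 2.04 Å (bond order 0.31), O7-H4 measures 1.39 Å (bond order 0.32) and O4-H4 measures 1.10 Å (bond order 0.57). At the saddle point the three forming and breaking bonds have come 28% of their way on the mean; its class, 79 steps computed alike, has a median of 27%, with eight of ten from 20% to 32%: this step lies inside that span. Cut in two at their median reaction energy, -31.0 kcal/mol, these steps part so: the more downhill half has its saddle points at a median of 23%, the other half at 29%: in this class the bonds have come less far at the saddle points of the more downhill steps; this step is of the less downhill half. Beside two other classes computed alike, from the most downhill on, each with its median reaction energy and the median of how far the bonds have come at its saddle points: a 1,5-electrocyclisation of an N-vinyl nitrile imine, 108 steps: -39.9 kcal/mol, 26%; this step's class, 79 steps: -31.0 kcal/mol, 27%; a Nazarov cyclisation, 147 steps: -5.0 kcal/mol, 41%. On a next step of this step's class allow for 7 points to either side of the class's median: eight of ten or more of its steps lie within that; less far the more downhill that next step is. At the more reliable ωB97M-V/def2-TZVP the median reaction energy for the 1,5-electrocyclisation of an N-vinyl nitrile imine would be about -51 kcal/mol in place of -39.9 kcal/mol.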